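`c1ccc([CH:7]=[N+:9]=[N-:2])cc1.C/[CH:5]=[CH:4]/C=O`

Five atoms carry the whole change at the saddle point: C7, N9 and N2 of `[N-]=[N+]=Cc1ccccc1`, and C5 and C4 of `C/C=C/C=O`, arranged as a ring of five reacting atoms, with the aldehyde carbonyl group s-cis to the C5-C4 double bond. The full step is `c1ccc([CH:7]=[N+:9]=[N-:2])cc1.C/[CH:5]=[CH:4]/C=O>>C[C@H:5]1[C@@H:7](c2ccccc2)[N:9]=[N:2][C@@H:4]1C=O`. Read from the drawn structures, C7 bears the phenyl group and is joined to N9, which in turn is joined to the terminal N2. In the other molecule C5 bears the methyl group and C4 the aldehyde group. Two bonds form: C7-C5 closes at the carbon end of the diazo unit, and N2-C4 closes at its nitrogen end. Within the two reactants, C7-N9 drops to a single bond and C5-C4 drops to a single bond. The product `C[C@H]1[C@@H](c2ccccc2)N=N[C@@H]1C=O` is a five-membered heterocycle with phenyl, methyl and aldehyde groups on its three ring carbons.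

The structures say which bonds change; they give no height for the saddle point. How high is the barrier, and how far does the answer depend on the level at which the energy is evaluated? A convention is needed for this: the level is B3LYP-D3(BJ)/def2-SVP in the gas phase and the energies are given in electronic energy, unless something else is named; a barrier is counted from the separated molecules. All other levels are single points on the structures optimised there.

For the barriers, keeping the structures of the saddle point and of the minima on both sides as B3LYP-D3(BJ)/def2-SVP gave them, the barrier in electronic energy above the separated molecules in the gas phase is 7.9 kcal/mol at B3LYP-D3(BJ)/def2-SVP, 17.7 kcal/mol at B3LYP/def2-SVP, 13.5 kcal/mol at M06-2X/def2-TZVP, 7.0 kcal/mol at PBE0-D3(BJ)/def2-SVP and 9.6 kcal/mol at PBE0-D3(BJ)/def2-TZVP.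

The reaction energies are a separate matter. On its own structures the geometry's level yields a -22.7 kcal/mol reaction energy in electronic energy between the separate, relaxed molecules of the two sides at B3LYP-D3(BJ)/def2-SVP in the gas phase. The dispersion-free variant returns a -13.8 kcal/mol reaction energy in electronic energy between the separate, relaxed molecules of the two sides at B3LYP/def2-SVP//B3LYP-D3(BJ)/def2-SVP in the gas phase. Next stands a -25.4 kcal/mol reaction energy in electronic energy between the separate, relaxed molecules of the two sides at M06-2X/def2-TZVP//B3LYP-D3(BJ)/def2-SVP in the gas phase. The remaining two levels furnish a -30.9 kcal/mol reaction energy in electronic energy between the separate, relaxed molecules of the two sides at PBE0-D3(BJ)/def2-SVP//B3LYP-D3(BJ)/def2-SVP in the gas phase and a -27.6 kcal/mol reaction energy in electronic energy between the separate, relaxed molecules of the two sides at PBE0-D3(BJ)/def2-TZVP//B3LYP-D3(BJ)/def2-SVP in the gas phase.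

What remains is the distance of each barrier from the reference value, taken in the same order of levels. Set against B3LYP-D3(BJ)/def2-SVP, B3LYP/def2-SVP//B3LYP-D3(BJ)/def2-SVP raises the barrier, counted from the separated molecules, by 9.8 kcal/mol, both in electronic energy in the gas phase. Set against B3LYP-D3(BJ)/def2-SVP, M06-2X/def2-TZVP//B3LYP-D3(BJ)/def2-SVP raises the barrier, counted from the separated molecules, by 5.7 kcal/mol, both in electronic energy in the gas phase. Set against B3LYP-D3(BJ)/def2-SVP, PBE0-D3(BJ)/def2-SVP//B3LYP-D3(BJ)/def2-SVP moves the barrier, counted from the separated molecules, by 0.8 kcal/mol, which counts as about the same, both in electronic energy in the gas phase. Finally, set against B3LYP-D3(BJ)/def2-SVP, PBE0-D3(BJ)/def2-TZVP//B3LYP-D3(BJ)/def2-SVP raises the barrier, counted from the separated molecules, by 1.7 kcal/mol, both in electronic energy in the gas phase.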